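`[BH3-:1][NH3+:5].C/[N:3]=[CH:9]/c1cc(F)cc(F)c1`

H5-N3 and H1-C9 form, H5-N5 and B1-H1 break, all in this drawn reaction: `[BH3-:1][NH3+:5].C/[N:3]=[CH:9]/c1cc(F)cc(F)c1>>[BH2:1][NH2:5].C[NH:3][CH2:9]c1cc(F)cc(F)c1`. As drawn, from left to right, this step is a transfer of two hydrogens from an amine borane to an imine.

Left-hand molecule, for my own reference: ammonia borane. B1 and N5 are joined by a single bond. B1 bears three hydrogens, H1 among them, and a formal negative charge. N5 bears three hydrogens, H5 among them, and a formal positive charge. The charges cancel inside the molecule, so it is neutral overall. The other two hydrogens on each of these atoms carry no labels and stay in place as drawn, which means one hydrogen from each end takes part.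

Second molecule: the imine. N3 carries a methyl group and has a double bond to C9. N3 has no hydrogen on it. C9 carries one hydrogen of its own and a benzene ring. That ring has two fluorines, both meta to the ring carbon attached to C9. No ring atom has a label, and the ring is the same on both sides of the arrow.

Now pair up the atoms. H5 starts on N5 and ends on N3, so this hydrogen goes from nitrogen to nitrogen. H1 starts on B1 and ends on C9, so this one goes from boron to carbon. C9-N3 drops to a single bond.

New in the products: N3 now bears the former H5 beside the methyl group and C9, which makes a secondary amine. C9 now bears the former H1 beside its own hydrogen and the ring, which makes it a methylene carbon. In the aminoborane, B1 and N5 each bear two hydrogens and carry no formal charge.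

B3LYP-D3(BJ)/def2-SVP for energies, geometries and harmonic frequencies alike, ideal gases at 298.15 K and 1 atm each; in this class two molecules meet at the saddle point, and barriers count from the separated molecules. A Gibbs free energy of activation adds to the electronic barrier the changes in zero-point energy, thermal enthalpy and, times minus the temperature, entropy. The barrier goes from 6.9 kcal/mol in electronic energy to 16.1 kcal/mol in free energy: by +9.2 kcal/mol. Two molecules become one unit at the saddle point, so free motion turns into vibration: the entropy term alone comes to +11.8 kcal/mol. 51 reactions of the class are counted: their median correction is +10.0 kcal/mol, and four of five run from +9.1 kcal/mol to +11.7 kcal/mol; here it lies inside that range. A margin of 1.7 kcal/mol around the electronic barrier plus 10.0 kcal/mol took in at least four in five of these reactions: keep it for a further reaction. For this reaction the sum is 16.9 kcal/mol, the computed barrier 16.1 kcal/mol: a gap of 0.8 kcal/mol, inside the margin. This step's electronic barrier is better taken from ωB97M-V/def2-TZVP, which on the same geometries gives 14.0 kcal/mol.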